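`FC(F)(F)[C:7]#[N+:5][O-:6].C[C:1](C)=[CH:4]Cl`

Five atoms carry the change at the saddle point: C7, N5 and O6 of `[O-:6][N+:5]#[C:7]C(F)(F)F` and the two alkene carbons C4 and C1 of `C[C:1](C)=[CH:4]Cl` form a ring of five reacting atoms there. In the drawn structures C7 holds the trifluoromethyl group and is triply bonded to N5, which bears the positive formal charge, while O6 bears the negative one. In the alkene, C1 holds two methyl groups and C4 holds chlorine and one hydrogen. Two bonds form: C7-C4 closes on the chlorine-bearing carbon, and O6-C1 closes on the dimethyl-substituted carbon. C7-N5 drops to a double bond and C4-C1 drops to a single bond. The product is `CC1(C)ON=C(C(F)(F)F)[C@H]1Cl`, and the whole change reads `FC(F)(F)[C:7]#[N+:5][O-:6].C[C:1](C)=[CH:4]Cl>>C[C:1]1(C)[O:6][N:5]=[C:7](C(F)(F)F)[C@H:4]1Cl`.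

How high is the saddle point, and how does that number depend on the level at which it is evaluated? The stationary points, that is the saddle point and the minima on both sides of it, were optimised once only, and every other level enters as single points on those geometries. On conventions, the level is B3LYP-D3(BJ)/def2-SVP in the gas phase and the energies are given in electronic energy, unless something else is named; a barrier is counted from the separated molecules. The optimisation level itself yields a barrier of 8.0 kcal/mol in electronic energy above the separated molecules at B3LYP-D3(BJ)/def2-SVP in the gas phase. For the ring closure as a whole it yields a reaction energy in electronic energy between the separate, relaxed molecules of the two sides at B3LYP-D3(BJ)/def2-SVP in the gas phase that comes to -48.8 kcal/mol.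

What does the next level in the series give for this case? In the calculation, going from B3LYP-D3(BJ)/def2-SVP to B3LYP-D3(BJ)/def2-TZVP//B3LYP-D3(BJ)/def2-SVP, in electronic energy in the gas phase, raises the barrier, counted from the separated molecules, by 3.5 kcal/mol. The result is a barrier of 11.5 kcal/mol in electronic energy above the separated molecules at B3LYP-D3(BJ)/def2-TZVP//B3LYP-D3(BJ)/def2-SVP in the gas phase.

The next three levels share another name. On the same geometries, the calculation finds a barrier of 12.0 kcal/mol in electronic energy above the separated molecules at M06-2X/6-31G(d)//B3LYP-D3(BJ)/def2-SVP in the gas phase. For the second of these levels, the computed value is a barrier of 12.4 kcal/mol in electronic energy above the separated molecules at M06-2X/6-311+G(d,p)//B3LYP-D3(BJ)/def2-SVP in the gas phase. As for the third of these levels, going from B3LYP-D3(BJ)/def2-SVP to M06-2X/def2-TZVP//B3LYP-D3(BJ)/def2-SVP, in electronic energy in the gas phase, raises the barrier, counted from the separated molecules, by 7.9 kcal/mol.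

One level remains, and here going from B3LYP-D3(BJ)/def2-SVP to ωB97X-D/def2-TZVP//B3LYP-D3(BJ)/def2-SVP, in electronic energy in the gas phase, raises the barrier, counted from the separated molecules, by 8.1 kcal/mol. What is established is one set of stationary points evaluated six ways. The reaction energy at this final level is a reaction energy in electronic energy between the separate, relaxed molecules of the two sides at ωB97X-D/def2-TZVP//B3LYP-D3(BJ)/def2-SVP in the gas phase that comes to -49.6 kcal/mol.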